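In the reactant `[H]/[N:3]=[C:7](\OC)[CH:8](N)[C:9](N)=O`, C7 is the carbon of a methyl imidate: it carries a methoxy group and a double bond to N3, and N3 carries one hydrogen. Next to C7 stands C8, with one hydrogen and an amino group. C8 is also bonded to C9, the carbon of a primary amide, which bears the carbonyl oxygen and a second amino group. Two carbons, C7 and C8, lie between N3 and C9 on the chain as drawn.

The step leads to `CO/[C:7]([NH:3][C:9](N)=O)=[CH:8]/N`. What is called its class here: steps of two public data sets, computed anew, whose bonds form, break and change in order between the same elements and in the same pattern as this one's.

Which bonds change? Four bonds among four atoms, N3, C7, C8 and C9, differ between the two structures. C9-N3 forms and C8-C9 breaks, so the amide carbon leaves C8 and attaches to the nitrogen. C8-C7 rises to a double bond, and C7-N3 drops to a single bond. No hydrogen changes its atom, and the methoxy group and both amino groups keep their places.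

What shape do the reacting atoms take on the way? At the transition state they form a ring of four atoms, with N3 bonded in that ring to both C7 and C9.

What is new in the product? N3 now links C7 to C9 and bears its hydrogen between them, and with the carbonyl group and the amino group on C9 this makes a urea unit. The new carbon-carbon double bond joins C7, which bears the methoxy group and N3, to C8, which bears a hydrogen and an amino group.

Both barriers are electronic energies in the gas phase, counted from the minimum at the reactant end of the path, on geometries from B3LYP-D3(BJ)/def2-SVP. 64.7 kcal/mol at B3LYP/def2-SVP, 65.0 kcal/mol at B3LYP-D3(BJ)/def2-SVP: this step's barrier moves by +0.3 kcal/mol between the two. In its class, 282 steps computed alike, the same change comes to -0.1 kcal/mol in the median and to between -0.8 kcal/mol and +0.5 kcal/mol in eight of ten: this step lies inside that span. The class's median move, -0.1 kcal/mol, is small: what counts on a next step of this class computed alike is the allowance: the barrier at B3LYP/def2-SVP with the median added came within 0.7 kcal/mol of the barrier at B3LYP-D3(BJ)/def2-SVP in eight of ten or more of these steps. On this step itself 64.7 kcal/mol with the median added gives 64.6 kcal/mol, 0.4 kcal/mol from the 65.0 kcal/mol at B3LYP-D3(BJ)/def2-SVP: within that allowance; with nothing added the two barriers lie 0.3 kcal/mol apart; this step is one of the 282 steps counted.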